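Notes to self, starting at the reactant end, where every bond is still as drawn. The two partners are `C[C:3](=[CH2:5])[NH:4]N` and `[O:7]=[CH2:1]`. The product is `C/[C:3]([CH2:5][O:7][CH3:1])=[N:4]\N`.

Read the connectivity off the structures. In the hydrazine partner, N4 carries H4 and a second nitrogen, and N4 is attached to C3. C3 bears a methyl group and is doubly bonded to the methylene end C5. The other partner is a carbonyl compound with carbon C1 and oxygen O7. In the product, O7 is attached to C5, and the former H4 is attached to C1, which has become a methyl carbon.

The bookkeeping goes like this. C5-O7 forms. C1-H4 forms. N4-H4 breaks. Around these, C3-N4 rises to a double bond, C5-C3 drops to a single bond, and C1-O7 drops to a single bond. Tracing the reacting atoms round, C1, O7, C5, C3, N4 and H4 make a ring of six atoms at the transition state.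

Questions to carry along the path. Where does the transition state lie within the stretch in which the bonds change? How high is the barrier? Where do the three bonds that form or break stand at the top, and where do they stand near the product end? Does the path have an intermediate stop?

Conventions, stated once. For the bonds, bond orders are Wiberg bond orders in the IAO basis. For the energies, what follows is electronic energy at B3LYP-D3(BJ)/def2-SVP in the gas phase wherever nothing else is named, with each barrier counted from the complex of the two partners.

On the overall form of the profile, the path has a single stage. There is only one top to find, and the transition state comes at 45% of the stretch of the path in which the bonds change. On how that position is to be read, judged by how far the bond changes have come, the transition state is central.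

At the top, the thing to look at is H4 between N4 and C1, and the distance from O7 to C5. In the optimised saddle-point structure, at 45% of the stretch of the path in which the bonds change the electronic energy at B3LYP-D3(BJ)/def2-SVP in the gas phase is 33.9 kcal/mol above the complex of the two partners, with C1-H4 at 1.35 Å (bond order 0.45), C5-O7 at 2.03 Å (0.38), N4-H4 at 1.30 Å (0.46).

For each of the three bonds the calculation also marks a midpoint of its own change. For the hydrogen's old bond, N4-H4 is half changed at 45% of the stretch of the path in which the bonds change. For its new bond, C1-H4 is half changed at 46% of that stretch. For the carbon-oxygen link, C5-O7 is half changed at 50% of that stretch.

Now the height of the climb. Along this path the calculation gives a 33.9 kcal/mol barrier in electronic energy above the complex of the two partners at B3LYP-D3(BJ)/def2-SVP in the gas phase. A single-point energy on the same geometries gives a 42.2 kcal/mol barrier in electronic energy above the complex of the two partners at ωB97M-V/def2-TZVP//B3LYP-D3(BJ)/def2-SVP in the gas phase.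

Past the top, what to check next is whether H4 has settled on C1, what is left between H4 and N4, and what length the ether link has reached. Close to the product end, at 96% of the stretch of the path in which the bonds change the electronic energy at B3LYP-D3(BJ)/def2-SVP in the gas phase is 0.7 kcal/mol below the complex of the two partners, with C1-H4 at 1.10 Å (bond order 0.90), C5-O7 at 1.55 Å (0.88), N4-H4 at 1.86 Å (0.05).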